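Let us put the step on the board: `Cl[C:7]([CH:3]=[CH2:1])=[CH2:6].Fc1ccc(C[CH:5]=[O:8])cc1>>Fc1ccc(C[C@@H:5]2[CH2:1][CH:3]=[C:7](Cl)[CH2:6][O:8]2)cc1`. The forecaster reasoned at once that the two new bonds of this ring should be unequal in length at the saddle point. The step drawn here, read from left to right, is a hetero-Diels-Alder reaction of a diene with a heterodienophile. Partner A is `[CH2:1]=[CH:3][C:7](=[CH2:6])Cl`, which bears C1, C3, C6 and C7, and partner B is `[O:8]=[CH:5]Cc1ccc(F)cc1`, which bears C5 and O8.

Let us read the drawing slowly. C1 and C6 are the two methylene ends of the chain. C7 bears the chlorine and is joined to C6, while C3 bears a hydrogen and is joined to C1. C5 is the aldehyde carbon, and it also bears the methylene group that leads to the fluorinated ring. Two bonds form, C1-C5 and C6-O8, and a six-membered ring closes through C5, C1, C3, C7, C6 and O8. C3-C7 rises to a double bond, with the chlorine staying on C7. C1-C3 drops to a single bond, C7-C6 drops to a single bond, and C5-O8 drops to a single bond as well.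

We can now follow the forecaster's thinking. The forecaster reasoned that C5 should be the electrophilic end of the carbonyl group. It expected the nucleophilic character of the diene to gather at C1, the terminus remote from the chlorine (probably a mistake, since the chlorine's lone-pair donation should make C6 the more nucleophilic end). The forecaster guessed that C1-C5 should therefore be the shorter of the two bonds at the saddle point. It thought that C6-O8 should still be long there, with the oxygen meeting the terminus beside the chlorine.

The forecaster judged the aldehyde unactivated, with only an alkyl substituent and no Lewis acid to lower its empty orbital. It thought the chlorine too weak a donor to give the diene extra drive. It expected an entropic cost to come on top of the electronic barrier, because two molecules would combine into one ordered arrangement. From these points it inferred its figure for the free-energy barrier. It pictured a central transition state.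

Now we turn to the optimised saddle point, which is the exo one, and where the reacting atoms form a ring of six atoms. Let us take the carbon-carbon bond to begin with: the calculation has a C1-C5 distance of 2.06 Å at the transition state. The forecast of 2.05 Å for C1-C5 turned out 0.01 Å too short, which counts as a hit. At the oxygen end of the ring, the optimised structure has a C6-O8 distance of 2.02 Å. The forecast of 2.38 Å for C6-O8 turned out 0.36 Å too long. For the finished ring we write down a C1-C5 distance of 1.53 Å at the product end of the path and a C6-O8 distance of 1.41 Å.

How far has each bond changed at the saddle point? Here the bond orders are of Wiberg's kind, in the IAO basis and the charges are IAO charges, at B3LYP-D3(BJ)/def2-SVP. The two new links carry a C1-C5 bond order of 0.46 at the transition state and a C6-O8 bond order of 0.37. The chain of partner A shows a C3-C7 bond order of 1.39, a C1-C3 bond order of 1.43 and a C7-C6 bond order of 1.44. The carbonyl group of partner B shows a C5-O8 bond order of 1.44. C1-C5 has covered 46% of the way to its product bond order, and C6-O8 has covered 38% of the way to its product bond order. The two forming bonds have made 42% of their change in bond order on average. The blind forecast that the transition state would be central holds: the saddle point is central. The path has a single stage.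

Where does the charge go? Partner A has given up 0.19 e of charge at the transition state, and partner B has taken up 0.19 e of charge at the transition state. At C6 we note a charge of -0.28 e on C6 at the reactant end of the path, and beside it a charge of -0.13 e on C6 at the transition state. At O8 we note a charge of -0.37 e on O8 at the reactant end of the path, and beside it a charge of -0.44 e on O8 at the transition state. For the frontier orbitals of the two partners, the gap from the HOMO of partner B to the LUMO of partner A at B3LYP-D3(BJ)/def2-SVP, 5.5 eV, is smaller than the gap from the HOMO of partner A to the LUMO of partner B at B3LYP-D3(BJ)/def2-SVP, 5.8 eV.

Now to the energies, and here the level is PBE0-D3(BJ)/def2-SVP//B3LYP-D3(BJ)/def2-SVP in the gas phase, energies are told in free energy (harmonic, 1 atm) and a barrier is measured from the separated molecules, save where something else is named. Between the two ends of the step we write a reaction energy of -18.0 kcal/mol in free energy (harmonic, 1 atm) between the separate, relaxed molecules of the two sides at PBE0-D3(BJ)/def2-SVP//B3LYP-D3(BJ)/def2-SVP in the gas phase. How the climb is built comes next. The electronic distortion energy of partner B at B3LYP-D3(BJ)/def2-SVP in the gas phase, 14.4 kcal/mol, is smaller than that of partner A, 26.7 kcal/mol. The 26.7 kcal/mol of electronic energy to distort partner A, the 14.4 kcal/mol of electronic energy to distort partner B and the electronic interaction energy of -21.0 kcal/mol between them add up to the barrier of 20.1 kcal/mol in electronic energy above the separated molecules at B3LYP-D3(BJ)/def2-SVP in the gas phase. The calculation arrives at a barrier that comes to 34.5 kcal/mol in free energy (harmonic, 1 atm) above the separated molecules at PBE0-D3(BJ)/def2-SVP//B3LYP-D3(BJ)/def2-SVP in the gas phase. The blind forecast of 34.0 kcal/mol for the barrier in free energy (harmonic, 1 atm) above the separated molecules at PBE0-D3(BJ)/def2-SVP//B3LYP-D3(BJ)/def2-SVP in the gas phase turned out 0.5 kcal/mol too low, which counts as a hit. For steps of this kind the more reliable ωB97M-V/def2-TZVP puts the reaction energy about 7 kcal/mol higher than PBE0-D3(BJ)/def2-SVP does, which would make it about -11 kcal/mol in free energy for this step. ωB97M-V/def2-TZVP also gives this step an electronic barrier of 26.3 kcal/mol.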